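`COC(OC)[C:7]1=[CH:10][CH2:1][S:5](=O)(=O)[CH2:4][CH:2]=[CH:8]1`

Start with what hangs on the reacting atoms. S5 is a sulfone sulfur: it carries two oxygens and sits in a seven-membered ring between two methylene carbons, C1 and C4. C1 is bonded to C10 and C4 to C2, and C10 and C2 each bear one hydrogen. The ring has two double bonds, C10 to C7 and C2 to C8, and a single bond joins C7 to C8. C7 bears the dimethoxymethyl group, and C8 bears one hydrogen. The reaction as drawn: `COC(OC)[C:7]1=[CH:10][CH2:1][S:5](=O)(=O)[CH2:4][CH:2]=[CH:8]1>>COC(OC)/[C:7]([CH:10]=[CH2:1])=[CH:8]/[CH:2]=[CH2:4].O=[S:5]=O`.

As drawn, from left to right, this step is a cheletropic loss of sulfur dioxide from a 2,7-dihydrothiepine 1,1-dioxide to a hexa-1,3,5-triene whose middle double bond is cis along the chain.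

Two bonds break, C1-S5 and C4-S5, and S5 departs with its two oxygens as `O=S=O`. C1-C10 rises to a double bond. C2-C4 rises to a double bond. C7-C8 rises to a double bond. C10-C7 drops to a single bond, and C8-C2 drops to a single bond. The product `[CH2:4]=[CH:2]/[CH:8]=[C:7](\[CH:10]=[CH2:1])C(OC)OC` is an open chain of six carbons with C1 and C4 as its methylene ends, each now bonded to carbon alone apart from its two hydrogens, and C7 now carries the dimethoxymethyl group on the middle double bond.

Both barriers count from the reactant at its lowest located minimum, at B3LYP-D3(BJ)/def2-SVP, with geometries and harmonic frequencies of that level, as an ideal gas at 298.15 K and 1 atm; in this class one molecule passes through the saddle point.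

A free energy of activation holds more than the electronic barrier: the changes in zero-point energy and thermal enthalpy, and the entropy change times minus the temperature.

In electronic energy the barrier is 20.3 kcal/mol, in free energy 16.1 kcal/mol: this step's correction comes to -4.2 kcal/mol.

Among 109 steps of this class the correction runs from -4.7 kcal/mol to -3.1 kcal/mol in four cases of five, with -4.0 kcal/mol as its median; the step told here lies inside that range.

With only the electronic barrier of a further step in hand: take off 4.0 kcal/mol, keep 0.9 kcal/mol as margin; at least four of five counted steps lay inside.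

20.3 kcal/mol less 4.0 kcal/mol leaves 16.3 kcal/mol; computed: 16.1 kcal/mol; the gap, 0.2 kcal/mol, lies inside the margin. This step's electronic barrier is better taken from ωB97M-V/def2-TZVP, which on the same geometries gives 37.1 kcal/mol.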